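`C[CH:6]=[C:5]=O.Fc1cc(F)cc([CH:9]=[O:8])c1>>C[C@H:6]1[C:5](=O)[O:8][C@@H:9]1c1cc(F)cc(F)c1`

`C[CH:6]=[C:5]=O.C1CC([CH:9]=[O:8])C1>>C[C@@H:6]1[C:5](=O)[O:8][C@H:9]1C1CCC1`

Read from left to right, both reactions drawn here are of one class: each is a [2+2] cycloaddition of a ketene with a carbonyl compound to a beta-lactone.

The 3,5-difluorophenyl member and the cyclobutyl member share one ketene: C5 bears the ketene oxygen and is double-bonded to C6, and C6 carries a methyl group and a hydrogen. The partner in each case is an aldehyde, whose carbonyl carbon C9 is double-bonded to O8 and carries one hydrogen. In both members the same two bonds form: C6-C9 and C5-O8. No bond breaks. C6-C5 drops to a single bond, and C9-O8 drops to a single bond. The one group that is changed stands directly on C9, an atom that gains a bond. In the 3,5-difluorophenyl member it is a benzene ring, joined to C9 through one ring carbon and bearing fluorine at both meta positions. In the cyclobutyl member it is a saturated carbon ring, also joined to C9 through one ring carbon. Each product is a beta-lactone, with a four-membered ring of three carbons and one oxygen. Around that ring run C5, O8, C9 and C6. C5 keeps its carbonyl oxygen outside the ring, C6 keeps the methyl group, and C9 holds the changed group.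

Both kinds of energy are computed on one set of geometries, optimised at B3LYP-D3(BJ)/def2-SVP, with the harmonic frequencies from there; all barriers here come from one level, B3LYP-D3(BJ)/def2-SVP, in the gas phase; no lower barrier is named where the two lie within 1.0 kcal/mol; the two barriers have the same kind of zero: the separated molecules; the free energies are for 298.15 K, each molecule taken as an ideal gas at 1 atm; the free energy, unlike the electronic energy, counts that two separate molecules give up free motion to reach one saddle point.

In electronic energy the barrier is 16.1 kcal/mol for the 3,5-difluorophenyl member and 17.5 kcal/mol for the cyclobutyl member; the 3,5-difluorophenyl member's is the lower by 1.4 kcal/mol.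

In free energy the calculation gives 29.6 kcal/mol for the 3,5-difluorophenyl member and 31.1 kcal/mol for the cyclobutyl member; the 3,5-difluorophenyl member's is the lower by 1.5 kcal/mol.

The 3,5-difluorophenyl member's barrier moves by +13.5 kcal/mol from electronic energy to free energy, the cyclobutyl member's by +13.6 kcal/mol; the gap, the cyclobutyl member's barrier less the 3,5-difluorophenyl member's, goes from +1.4 kcal/mol to +1.5 kcal/mol: a move of 0.1 kcal/mol.

Over 461 counted pairs, made of 357 reactions of this class, the sizes of the moves have these medians: 14.1 kcal/mol for a barrier, 0.3 kcal/mol for a gap; for eight of ten gaps the move is 0.8 kcal/mol or less; among the 338 pairs with a called gap in electronic energy the order is the same in free energy for 325, the other way round for none and too close to call for 13; the count takes in this pair too.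

For a further pair of this class, carry the gap over from electronic energy to free energy unchanged and allow 0.8 kcal/mol, which covers eight cases of ten; a barrier by itself moves by 14.1 kcal/mol in the median, at least twice as far as a gap (0.3 kcal/mol); the 0.8 kcal/mol comes from the spread of the gaps' moves and says nothing of the error of the harmonic treatment.

For this pair the gap's move is 0.1 kcal/mol: within the 0.8 kcal/mol that covers eight cases of ten; the order of the two holds, with the 3,5-difluorophenyl member the lower in electronic energy as in free energy.

How often such an estimate holds was counted on some computed cases of the class; for further cases it may hold less often.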